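`COC(=O)C[N+:7](=[CH2:4])[O-:9].COC(=O)C[C:1]#[CH:8]`

When the one thing that changes in a cycloaddition is the group on N7, what changes along with the barrier? The reaction joins a nitrone to an alkyne, drawn here for the member that bears (methoxycarbonyl)methyl: `COC(=O)C[N+:7](=[CH2:4])[O-:9].COC(=O)C[C:1]#[CH:8]>>COC(=O)C[N:7]1[CH2:4][CH:8]=[C:1](CC(=O)OC)[O:9]1`. The nitrone `[CH2:4]=[N+:7]([O-:9])CC(=O)OC` brings a chain of three atoms, C4, N7 and O9, with a formal positive charge on N7 and a formal negative charge on O9. C4 is a methylene end and carries two hydrogens in all four members. The alkyne `[CH:8]#[C:1]CC(=O)OC` is the same in all four members. Its triple bond runs between C1, which carries the side chain with the ester group, and C8, which carries a hydrogen.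

Two bonds form. C4-C8 forms between the methylene end of the nitrone and the terminal carbon of the alkyne, and O9-C1 forms between the oxygen and the inner carbon of the alkyne. The product `COC(=O)C[C:1]1=[CH:8][CH2:4][N:7](CC(=O)OC)[O:9]1` contains a ring of five atoms: N7, C4, C8, C1 and O9. C4-N7 drops to a single bond. C8-C1, a triple bond in the alkyne, is a double bond in the ring, where C8 keeps its hydrogen and C1 its side chain. Neither N7 nor O9 bears a formal charge in the product. In every member the reacting atoms form a ring of five atoms at the transition state.

The members differ at a single place. The varied group sits directly on N7, the middle atom of the chain, and C4 and O9, the two atoms of the nitrone that take up a new bond, are the neighbours of N7. As drawn, the four members fall into two pairs. The nitrone `[CH2:4]=[N+:7]([O-:9])CC` has the ethyl group, which binds to N7 through a methylene carbon. The (methoxycarbonyl)methyl group also binds through a methylene carbon, and that carbon bears an ester group as well. The nitrones `[CH2:4]=[N+:7]([O-:9])C1CC1` and `[CH2:4]=[N+:7]([O-:9])c1ccccc1` bind to N7 through a ring carbon: that of a three-membered ring in the cyclopropyl member and that of a six-membered ring in the phenyl member. Three questions stand open. How high is each barrier? How far have the two new bonds come at the transition state? Which quantity goes with the barrier across the four members?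

Unless the sentence names something else, read every energy as electronic energy at ωB97M-V/def2-TZVP on geometries from B3LYP-D3(BJ)/def2-SVP in the gas phase and every barrier as measured from the separated molecules. Taking one member from each pair, in the calculation the barrier in electronic energy above the separated molecules at ωB97M-V/def2-TZVP//B3LYP-D3(BJ)/def2-SVP in the gas phase for the (methoxycarbonyl)methyl member, 8.0 kcal/mol, is lower than that for the cyclopropyl member, 11.3 kcal/mol. The remaining member of each pair gives a computed comparison of its own: the barrier in electronic energy above the separated molecules at ωB97M-V/def2-TZVP//B3LYP-D3(BJ)/def2-SVP in the gas phase for the phenyl member, 7.4 kcal/mol, is lower than that for the ethyl member, 8.6 kcal/mol. Across all four members the calculation gives a range of 3.9 kcal/mol between the lowest and the highest value of the barrier in electronic energy above the separated molecules at ωB97M-V/def2-TZVP//B3LYP-D3(BJ)/def2-SVP in the gas phase in the series.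

Where on the path do these transition states stand? For the bonds, bond orders are Wiberg bond orders in the IAO basis, at B3LYP-D3(BJ)/def2-SVP. On the position of the saddle point, the transition state is early in all four members. What do the distances between the reacting atoms look like there? The bond between the methylene end and the terminal alkyne carbon is the place to begin: in rising order of the length of C4-C8 at the transition state: the cyclopropyl member, 2.12 Å; the ethyl member, 2.16 Å, and the phenyl member, 2.17 Å, and the (methoxycarbonyl)methyl member, 2.19 Å, about the same. At the other new bond the optimised structures have O9-C1 at 2.19 Å at the transition state of the (methoxycarbonyl)methyl member and O9-C1 at 2.19 Å at the transition state of the phenyl member. The two remaining structures have O9-C1 at 2.17 Å at the transition state of the cyclopropyl member and O9-C1 at 2.16 Å at the transition state of the ethyl member.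

How far has each new bond come toward its order in the product? C4-C8 has covered 38% of the way to its product bond order at the transition state of the cyclopropyl member, and O9-C1 has covered 27% of the way to its product bond order. The phenyl member is the other one with a ring carbon on N7: C4-C8 has covered 34% of the way to its product bond order at the transition state of the phenyl member, and O9-C1 has covered 25% of the way to its product bond order. The pair with a methylene carbon on N7 comes next: C4-C8 has covered 36% of the way to its product bond order at the transition state of the ethyl member, and O9-C1 has covered 27% of the way to its product bond order. For the member with the ester group on that carbon, C4-C8 has covered 34% of the way to its product bond order at the transition state of the (methoxycarbonyl)methyl member, and O9-C1 has covered 26% of the way to its product bond order.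

There remains the energy of the whole step, from the two separate molecules to the ring. In rising order of the reaction energy in electronic energy between the separate, relaxed molecules of the two sides at ωB97M-V/def2-TZVP//B3LYP-D3(BJ)/def2-SVP in the gas phase: the (methoxycarbonyl)methyl member, -57.0 kcal/mol, and the phenyl member, -56.8 kcal/mol, about the same; the cyclopropyl member, -54.5 kcal/mol, and the ethyl member, -54.2 kcal/mol, about the same. Does the reaction energy go along with the barrier here? Among the four members, in every pair that differs in both, the lower barrier in electronic energy above the separated molecules at ωB97M-V/def2-TZVP//B3LYP-D3(BJ)/def2-SVP in the gas phase goes with the lower reaction energy between the separate, relaxed molecules of the two sides; in one further pair the barrier differs though the reaction energy does not.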